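In `N#C[C:3]#[N+:5][O-:9]` the carbon C3 carries a cyano group on one side and is triply bonded to N5 on the other; N5 bears the formal positive charge and O9 the negative one. In `CN(C)/[CH:6]=[CH:2]/C#N` the double bond C2-C6 has a cyano group on C2 and a dimethylamino group on C6, on opposite sides of the double bond as drawn.

Which bonds have to change to reach `CN(C)[C@H:6]1[O:9][N:5]=[C:3](C#N)[C@@H:2]1C#N`? C3-C2 forms and O9-C6 forms. The triple bond C3-N5 drops to a double bond, and C2-C6 drops to a single bond. The product as drawn holds a ring of five members, with the dimethylamino group next to the ring oxygen and the two cyano groups on neighbouring carbons.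

What does the arrangement look like at the top of the path? At the saddle point the reacting atoms C3, N5, O9, C6 and C2 form a ring of five atoms. This structure and the minima on both sides of it were optimised at B3LYP-D3(BJ)/def2-SVP in the gas phase; each of the other levels is a single point on those structures.

How high is the barrier, and how does the product lie against the starting molecules? A convention comes before any energy: barriers are counted from the separated molecules; unless something else is named they are given in electronic energy, in the gas phase, at B3LYP-D3(BJ)/def2-SVP. For the cycloaddition the calculation finds a barrier of 7.0 kcal/mol in electronic energy above the separated molecules at B3LYP-D3(BJ)/def2-SVP in the gas phase. The ring closure comes with a -28.9 kcal/mol reaction energy in electronic energy between the separate, relaxed molecules of the two sides at B3LYP-D3(BJ)/def2-SVP in the gas phase.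

What does the same basis set give when the dispersion term is left out of the level's name? The answer is a barrier of 14.5 kcal/mol in electronic energy above the separated molecules at B3LYP/def2-SVP//B3LYP-D3(BJ)/def2-SVP in the gas phase. As for the shift, set against B3LYP-D3(BJ)/def2-SVP, B3LYP/def2-SVP//B3LYP-D3(BJ)/def2-SVP raises the barrier, counted from the separated molecules, by 7.4 kcal/mol, both in electronic energy in the gas phase. The reaction energy here is a -21.7 kcal/mol reaction energy in electronic energy between the separate, relaxed molecules of the two sides at B3LYP/def2-SVP//B3LYP-D3(BJ)/def2-SVP in the gas phase.

What comes of the other small basis set? With the dispersion term kept, the single points yield a barrier of 4.7 kcal/mol in electronic energy above the separated molecules at B3LYP-D3(BJ)/6-31G(d)//B3LYP-D3(BJ)/def2-SVP in the gas phase, beside a -34.1 kcal/mol reaction energy in electronic energy between the separate, relaxed molecules of the two sides at B3LYP-D3(BJ)/6-31G(d)//B3LYP-D3(BJ)/def2-SVP in the gas phase. In terms of the shift, set against B3LYP-D3(BJ)/def2-SVP, B3LYP-D3(BJ)/6-31G(d)//B3LYP-D3(BJ)/def2-SVP lowers the barrier, counted from the separated molecules, by 2.3 kcal/mol, both in electronic energy in the gas phase.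

And that basis set with the term left out? The step then has a barrier of 12.2 kcal/mol in electronic energy above the separated molecules at B3LYP/6-31G(d)//B3LYP-D3(BJ)/def2-SVP in the gas phase. Here set against B3LYP-D3(BJ)/def2-SVP, B3LYP/6-31G(d)//B3LYP-D3(BJ)/def2-SVP raises the barrier, counted from the separated molecules, by 5.1 kcal/mol, both in electronic energy in the gas phase. Across the step this level has a -27.0 kcal/mol reaction energy in electronic energy between the separate, relaxed molecules of the two sides at B3LYP/6-31G(d)//B3LYP-D3(BJ)/def2-SVP in the gas phase.

One level remains, with another name in both of its parts. What does it make of the saddle point? It has a barrier of 12.5 kcal/mol in electronic energy above the separated molecules at ωB97X-D/def2-TZVP//B3LYP-D3(BJ)/def2-SVP in the gas phase, beside a -34.4 kcal/mol reaction energy in electronic energy between the separate, relaxed molecules of the two sides at ωB97X-D/def2-TZVP//B3LYP-D3(BJ)/def2-SVP in the gas phase. For this last level, set against B3LYP-D3(BJ)/def2-SVP, ωB97X-D/def2-TZVP//B3LYP-D3(BJ)/def2-SVP raises the barrier, counted from the separated molecules, by 5.4 kcal/mol, both in electronic energy in the gas phase. Outside that comparison, for steps of this kind the more reliable ωB97M-V/def2-TZVP puts the reaction energy about 5 kcal/mol lower than ωB97X-D/def2-TZVP does, which would make it about -39 kcal/mol for this step. ωB97M-V/def2-TZVP also gives this step a barrier of 10.5 kcal/mol.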